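How high is the barrier of the step `n1ccnc(c1C1C[N:7](C)CCC=1)OC.O=C(NC)[CH2:6][Cl:8]>>CNC(=O)[CH2:6][N@+:7]1(C)CCC=C(c2nccnc2OC)C1.[Cl-:8]`, and how long are N7-C6 and C6-Cl8 at its transition state?

The forecaster could see the structures, the bonds that change, the level and the medium, and it could see no number of the calculation. The step is a halide displacement at carbon by a tertiary amine. In the drawn reactants N7 is a ring nitrogen bearing a methyl group, and C6 stands between Cl8 and the amide carbonyl carbon. In the product N7 carries a formal positive charge and Cl8 stands alone as chloride.

The forecaster reasoned that two neutral partners giving an ammonium cation and a chloride anion would make charge separation the main cost. It expected the adjacent amide carbonyl to activate C6. It also expected the amide nitrogen-hydrogen group to lean toward the departing chloride and offer it an internal contact. The forecaster thought N7 should be a fairly good nucleophile. The forecaster assumed that the partners would be well bound before reaction and that part of this attraction would have to be given up. The forecaster inferred a figure for the barrier from the balance of these effects. The forecaster reasoned that the ion pair product should lie high in energy and that the transition state should be late. It expected C6-Cl8 to be stretched beyond its normal length. It expected N7-C6 to be fairly advanced and to remain longer than the final ammonium bond.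

Now the calculation. The energies and geometries are those of OrbMol v2 (a neural network potential). Of the conventions, the zero is the partners' complex, with gas-phase electronic energy, unless noted. The climb for this step is a barrier that comes to 26.0 kcal/mol. The blind forecast of 23.0 kcal/mol for the barrier was 3.0 kcal/mol too low. The path was traced from one starting conformer.

The two changing bonds are the next question, and GFN2-xTB gave both the charges and the Wiberg bond orders. The saddle point structure carries a bond order of 0.36 for N7-C6 at the saddle point and a bond order of 0.50 for C6-Cl8.

Two figures describe the new bond: N7-C6 at 1.51 Å at the product end and N7-C6 at 2.03 Å at the saddle point. The guess of 2.00 Å for N7-C6 was 0.03 Å too short. For the bond to chlorine, the computed geometries show C6-Cl8 measuring 1.79 Å at the reactant end of the path and C6-Cl8 at 2.31 Å at the saddle point. The forecast of 2.35 Å for C6-Cl8 proved 0.04 Å too long. The potential was built to copy ωB97M-V/def2-TZVPD.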